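`CCC[Si-:8](CCC)[S@H+:2]C`

Which bonds change when this silicon-sulfur adduct reacts, and how high is the barrier of that step?

Si8-H2 has to be made and S2-H2 has to be broken in `CCC[Si-:8](CCC)[S@H+:2]C>>CCC[SiH:8](CCC)[S:2]C`. As drawn, from left to right, this step is a shift of a hydrogen from sulfur to silicon in the Lewis adduct of a silylene with a single thiol molecule, the second half of the insertion into the S-H bond, computed in the gas phase. Look at the reactant atom by atom. Si8 carries two propyl groups, a single bond to S2 and a formal negative charge, and it has no hydrogen yet. S2 carries a methyl group, H2 and the bond to Si8, three bonds in all, and a formal positive charge. The two formal charges stand on neighbouring atoms, and the molecule as a whole is neutral. H2 is the one atom that changes partner, from S2 to Si8. In the product, the new Si8-H2 bond binds H2 to silicon, S2 has two bonds, to the methyl group and to Si8, and both atoms are uncharged. Electronic energies in the gas phase, barriers from the reactant at its lowest located minimum; both levels on geometries from B3LYP-D3(BJ)/def2-SVP. 10.8 kcal/mol at B3LYP-D3(BJ)/def2-SVP, 14.2 kcal/mol at ωB97M-V/def2-TZVP: this step's barrier moves by +3.4 kcal/mol between the two. Computed alike, 141 steps of its class show a median move of +3.7 kcal/mol; eight of ten moves range from +2.9 kcal/mol to +4.8 kcal/mol: this step lies inside that span. On a next step computed alike the B3LYP-D3(BJ)/def2-SVP barrier and the class's median together estimate the barrier that ωB97M-V/def2-TZVP would give, allowance 1.1 kcal/mol: the sum lay that near in eight of ten or more of the steps counted. Left as it stands, this step's 10.8 kcal/mol at B3LYP-D3(BJ)/def2-SVP lies 3.4 kcal/mol from its barrier at ωB97M-V/def2-TZVP; once the median is added the distance is 0.3 kcal/mol (the sum: 14.5 kcal/mol): within the allowance. This step is itself among the 141 steps counted.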